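Which way round does `[N-]=[N+]=O` add across `CC(C)=COC(C)C`, and what does each way involve?

Let us begin with the drawing and put labels on the atoms. In `CC(C)O[CH:7]=[C:6](C)C` the double bond joins C7 and C6. C7 carries one hydrogen and the isopropoxy group through its ether oxygen, and C6 carries two methyl groups. In `[N-:1]=[N+:3]=[O:4]` the chain runs from N1, with its formal negative charge, through N3, with its formal positive charge, to O4. Each end of that chain can meet either carbon, so two pairings are open, and each closes a ring of five atoms.

The first pairing is drawn as `[N-:1]=[N+:3]=[O:4].CC(C)O[CH:7]=[C:6](C)C>>CC(C)O[C@H:7]1[N:1]=[N:3][O:4][C:6]1(C)C`. Here O4-C6 forms and N1-C7 forms, and the methyl-bearing carbon ends up at oxygen in `CC(C)O[C@H]1N=NOC1(C)C`. The second pairing is drawn as `[N-:1]=[N+:3]=[O:4].CC(C)O[CH:7]=[C:6](C)C>>CC(C)O[C@H:7]1[O:4][N:3]=[N:1][C:6]1(C)C`. Here O4-C7 forms and N1-C6 forms, and the methyl-bearing carbon ends up at nitrogen in `CC(C)O[C@H:7]1[O:4][N:3]=[N:1][C:6]1(C)C`, where C7 sits between two oxygens. In both, C6-C7 drops to a single bond and O4-N3 drops to a single bond.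

Now, what would one expect from these structures alone? The forecaster reasoned that the alkoxy oxygen would push electron density onto C6. It thought that the two methyl groups would add to that effect (probably a mistake, since methyl groups on C6 push π density towards C7), and it expected C7 to carry positive character best. The forecaster argued that electrons should flow from the alkene into the dipole. It reasoned that N1 should be the accepting end of the dipole, since the oxygen was thought to hold its electrons more tightly. The bond from C6 should then go to N1, and O4 should close onto C7. The opposite pairing was thought to run against the polarity of both partners. The forecaster expected that the path with the methyl-bearing carbon at nitrogen would have the lower barrier, and it guessed a size for the gap.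

Unless something else is named, an energy here is an electronic energy at ωB97M-V/def2-TZVP on geometries from B3LYP-D3(BJ)/def2-SVP in the gas phase and a barrier is counted from the separated molecules. On the barriers themselves, the blind forecast that the methyl-bearing carbon at nitrogen path would have the lower barrier holds: the barrier in electronic energy above the separated molecules at ωB97M-V/def2-TZVP//B3LYP-D3(BJ)/def2-SVP in the gas phase on the methyl-bearing carbon at oxygen path, 29.3 kcal/mol, is higher than that on the methyl-bearing carbon at nitrogen path, 25.6 kcal/mol. The blind forecast of 3.0 kcal/mol for the gap by which the methyl-bearing carbon at nitrogen path would lie below the other, both barriers taken in electronic energy above the separated molecules at ωB97M-V/def2-TZVP//B3LYP-D3(BJ)/def2-SVP in the gas phase, came out 0.7 kcal/mol too small, which counts as a hit.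

Next, follow each path to its transition state, where the reacting atoms form a ring of five atoms. By bond order is meant the Wiberg bond order in the IAO basis, at B3LYP-D3(BJ)/def2-SVP. Take the methyl-bearing carbon at oxygen path: its saddle point has O4-C6 at 2.11 Å and N1-C7 at 2.06 Å at the transition state of the methyl-bearing carbon at oxygen path, with a synchronicity of 0.88 at the transition state of the methyl-bearing carbon at oxygen path. On average the two forming bonds stand at 38% of their change in bond order at the transition state of the methyl-bearing carbon at oxygen path.

Now the methyl-bearing carbon at nitrogen path: its saddle point has O4-C7 at 2.23 Å and N1-C6 at 2.00 Å at the transition state of the methyl-bearing carbon at nitrogen path, with a synchronicity of 0.73 at the transition state of the methyl-bearing carbon at nitrogen path. On average the two forming bonds stand at 36% of their change in bond order at the transition state of the methyl-bearing carbon at nitrogen path. At the transition state of the methyl-bearing carbon at nitrogen path, O4-C7 is less advanced than N1-C6.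

Set the two paths side by side and the verdict reads plainly: the methyl-bearing carbon at nitrogen path is favoured over the methyl-bearing carbon at oxygen path, of the paths computed, and the barrier in electronic energy above the separated molecules at ωB97M-V/def2-TZVP//B3LYP-D3(BJ)/def2-SVP in the gas phase of the methyl-bearing carbon at oxygen path lies 3.7 kcal/mol above that of the methyl-bearing carbon at nitrogen path.

What sets the two saddle points apart? The synchronicity at the transition state of the methyl-bearing carbon at nitrogen path, 0.73, is smaller than that at the transition state of the methyl-bearing carbon at oxygen path, 0.88. On overall progress, the mean share of their change in bond order that the two forming bonds have made at the transition state of the methyl-bearing carbon at nitrogen path, 36%, and that at the transition state of the methyl-bearing carbon at oxygen path, 38%, are about the same. The transition state is early in both paths.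

Turning to the two rings that the paths deliver, the reaction energy in electronic energy between the separate, relaxed molecules of the two sides at ωB97M-V/def2-TZVP//B3LYP-D3(BJ)/def2-SVP in the gas phase on the methyl-bearing carbon at oxygen path, -13.8 kcal/mol, is higher than that on the methyl-bearing carbon at nitrogen path, -18.3 kcal/mol. Finally, the barrier in electronic energy above the separated molecules at B3LYP-D3(BJ)/def2-SVP in the gas phase on the methyl-bearing carbon at oxygen path, 23.2 kcal/mol, is higher than that on the methyl-bearing carbon at nitrogen path, 19.5 kcal/mol.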